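The bonds that have to break in `O=[C:2]1[CH2:4]/[C:9](=C\c2ncco2)[O:5]1>>O=[C:2]=[O:5].C(c1ncco1)=[C:9]=[CH2:4]` are C4-C2 and O5-C9. As drawn, from left to right, this step is a loss of carbon dioxide from a 4-alkylidene beta-lactone to an allene. The reactant `O=[C:2]1[CH2:4]/[C:9](=C\c2ncco2)[O:5]1` contains a four-membered ring of C2, C4, C9 and O5. C2 is the carbonyl carbon of that ring, with its doubly bonded oxygen outside the ring and single bonds to C4 and O5. C4 is a methylene group between C2 and C9. C9 carries O5 and an exocyclic double bond to a methine carbon, and that methine carbon bears an oxazole ring through the ring carbon between nitrogen and oxygen. Breaking C4-C2 and O5-C9 divides the four-membered ring into two fragments of two atoms each. C2 and O5 leave as carbon dioxide, `O=[C:2]=[O:5]`, in which C2-O5 rises to a double bond. C4 and C9 end up in the second product, `[CH2:4]=[C:9]=Cc1ncco1`, in which C4-C9 rises to a double bond. In that allene C9 carries double bonds on both sides, to C4 and to the methine carbon, and C4 is a terminal methylene group. A solvent model enters by single points alone, on the geometries optimised in the gas phase; the zero of every barrier is the reactant at its lowest located minimum; one level serves throughout, B3LYP-D3(BJ)/def2-SVP, and the energies are electronic. For this step a barrier of 53.3 kcal/mol in the gas phase stands beside one of 52.0 kcal/mol in a conductor-like polarizable continuum model of toluene; that makes a shift of -1.3 kcal/mol. Taking the 60 counted steps of the class together, eight of ten shifts lie from -1.9 kcal/mol to -0.2 kcal/mol, around a median of -1.1 kcal/mol; this step belongs to those counted and lies within that span. When a further step of the class is taken up, take 1.1 kcal/mol off the value in the gas phase, and the result estimates that step's barrier in the conductor-like model of toluene, plus or minus 0.9 kcal/mol, the farthest that the span runs from its median; the margin tells how well the one medium's barrier can stand in for the other's, nothing on the continuum model's accuracy; with 0.9 kcal/mol of margin on 1.1 kcal/mol, eight cases of ten share the sign of the shift, while its size runs from -1.9 kcal/mol to -0.2 kcal/mol. Carried out on this step, the rule gives 53.3 kcal/mol less 1.1 kcal/mol, that is 52.2 kcal/mol; in the conductor-like model of toluene the calculation finds 52.0 kcal/mol; the two lie 0.2 kcal/mol apart, inside the margin; the barrier in the gas phase, left as it is, lies 1.3 kcal/mol from the value computed in the conductor-like model of toluene.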